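The question: what happens in the step `O=[CH:3][N:4]1[CH2:5][CH2:1]1>>O=[CH:3][CH2:1][N:4]=[CH2:5]`, how high is its barrier, and what margin belongs to a further step of its kind? As drawn, a formyl group sits on N4: its carbon C3 bears the doubly bonded oxygen and one hydrogen. N4 is the nitrogen of a three-membered ring, closed by the two methylene carbons C5 and C1, each of which bears two hydrogens. C3 stands outside that ring, and C1 is bonded to N4 and C5. The bonds that change in this step: a carbon-carbon bond forms, a carbon-carbon bond breaks, a carbon-nitrogen bond breaks and a carbon-nitrogen single bond becomes a double bond; the members of its class, steps that start from one molecule, drawn from two public data sets and recomputed here, share this pattern. The sorting looks at the changing bonds and at which of them share an atom, at nothing beyond in the molecule; the members hold up to 10 non-hydrogen atoms. Between the labelled atoms, C3-N4 breaks, which takes the formyl group off the ring nitrogen. C5-C1 breaks, and the three-membered ring opens. C3-C1 forms, which places the formyl carbon on C1. N4-C5 rises to a double bond. At the saddle point, the reacting atoms C3, C1, C5 and N4 form a ring of four atoms. The product is an open chain with two new functions: an aldehyde at C3, which now bears C1 in place of nitrogen, and an imine at N4, with C5 as its terminal methylene. Measured from the minimum at the reactant end of the path, the two barriers share one level, B3LYP-D3(BJ)/def2-SVP in the gas phase, which also gave geometries and harmonic frequencies; in this class one molecule passes through the saddle point. No vibration is ever at rest; what all of them keep at absolute zero is the zero-point energy, and its change enters the barrier. This step has an electronic barrier of 79.1 kcal/mol; with zero-point energy it stands at 75.8 kcal/mol: a correction of -3.3 kcal/mol. -3.2 kcal/mol is the median correction over 151 of the class's steps, and -4.2 kcal/mol to -2.4 kcal/mol holds four in five of them; the step told here lies inside that range. A margin of 1.0 kcal/mol around the electronic barrier less 3.2 kcal/mol took in at least four in five of these steps: keep it for a further step. Here: 75.9 kcal/mol with the median correction, 75.8 kcal/mol by the calculation: 0.1 kcal/mol apart, inside the margin.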